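`CC(C)C/[CH:6]=[CH:4]/[CH2:3][SiH:9](C)C>>CC(C)C[C@H:6]([CH:4]=[CH2:3])[SiH:9](C)C`

`C[SiH:9](C)[CH2:3]/[CH:4]=[CH:6]/c1ccc([N+](=O)[O-])cc1>>C[SiH:9](C)[C@@H:6](c1ccc([N+](=O)[O-])cc1)[CH:4]=[CH2:3]`

Taken from left to right as drawn, the one reaction is a 1,3-silyl shift of an allylsilane and so is the other.

Common to the isobutyl member and the 4-nitrophenyl member are a chain of three carbon atoms, C3, C4 and C6, and a silicon atom, Si9, that carries two methyl groups and one hydrogen. On the left-hand side of each reaction stands an allylsilane: Si9 is bonded to the methylene carbon C3, and a double bond joins C4 to C6. On the right-hand side stands an isomer in which Si9 is bonded to C6, and C4 and C3 form a vinyl group that ends in a methylene carbon. In both reactions the Si9-C6 bond forms and the Si9-C3 bond is lost. C3-C4 rises to a double bond, and C4-C6 drops to a single bond. The one group that is changed is the substituent on C6: an isobutyl group in the isobutyl member, a 4-nitrophenyl group in the 4-nitrophenyl member. On each side of each reaction this group sits directly on C6, an atom whose bonds change. On the left-hand side C6 is an alkene carbon; on the right-hand side C6 carries the group, Si9, C4 and one hydrogen. The isobutyl group is attached through its methylene carbon, the 4-nitrophenyl group through a ring carbon, with the nitro group at the ring position opposite that carbon.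

The four numbers rest on the structures optimised at B3LYP-D3(BJ)/def2-SVP; lower means further towards the negative; at 1.0 kcal/mol or less apart, two reaction energies are too close to call; right-hand side less left-hand side, taken between the reactant and the product, each at its lowest located minimum: that is either member's reaction energy; the reaction energies compared are electronic ones, for the gas phase.

At B3LYP-D3(BJ)/def2-SVP the isobutyl member shows a reaction energy of 3.2 kcal/mol, the 4-nitrophenyl member one of 5.5 kcal/mol: the isobutyl member is lower in reaction energy by 2.3 kcal/mol.

The isobutyl member's reaction energy at B3LYP-D3(BJ)/def2-TZVP amounts to 3.1 kcal/mol, the 4-nitrophenyl member's to 5.1 kcal/mol; the two differ by 2.0 kcal/mol, with the isobutyl member the lower.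

Subtracting the isobutyl member's reaction energy from the 4-nitrophenyl member's gives the energy of a formal exchange: the 4-nitrophenyl member's reaction forwards, the isobutyl member's backwards.

As the level changes, the isobutyl member's reaction energy shifts by -0.1 kcal/mol, the 4-nitrophenyl member's by -0.4 kcal/mol; the difference between the two changes by 0.3 kcal/mol, from +2.3 kcal/mol to +2.0 kcal/mol.

The count for this class covers 245 pairs built from 186 reactions: by size, reaction energies shift by 0.5 kcal/mol in the median and differences change by 0.4 kcal/mol; eight in ten differences change by no more than 0.8 kcal/mol; ranking is possible at B3LYP-D3(BJ)/def2-SVP for 137 pairs: at B3LYP-D3(BJ)/def2-TZVP the ranking comes out the same in 110, opposite in none, too close to call in 27; that count includes this pair.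

If a further pair from the class is to be judged, no correction is applied: the difference at B3LYP-D3(BJ)/def2-SVP is taken over at B3LYP-D3(BJ)/def2-TZVP, and eight times out of ten that misses by 0.8 kcal/mol or less; the lower member stays the lower in 110 of 137 pairs that can be ranked; for a single reaction energy the median shift is 0.5 kcal/mol, above the difference's 0.4 kcal/mol yet under two times that; what is measured is the change of level, not the error of either level.

This pair: a change of 0.3 kcal/mol in the difference, within the 0.8 kcal/mol that covers eight pairs in ten; and the isobutyl member keeps the lower reaction energy from B3LYP-D3(BJ)/def2-SVP to B3LYP-D3(BJ)/def2-TZVP.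

How often such an estimate holds was counted on some computed cases of the class; for further cases it may hold less often.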